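Reaction as drawn: `CC(C)(C)[C@@H:6]1[CH2:4][C:2](=O)[O:1]1>>CC(C)(C)[CH:6]=[CH2:4].O=[C:2]=[O:1]`. On C6 sit a tert-butyl group and one hydrogen, and the drawing fixes the configuration there, which makes C6 a stereocentre; next to it, C4 is a plain methylene with two hydrogens. The step drawn here, read from left to right, is a loss of carbon dioxide from a beta-lactone ([2+2] cycloreversion to an alkene).

The starting molecule is a four-membered ring of three carbons and one oxygen, a cyclic ester. Going round it: C2 is the carbonyl carbon, joined on one side to the ring oxygen O1 and on the other to the methylene C4. O1 links C2 to C6, and C6 closes the ring back onto C4. The tert-butyl group is the one substituent on the ring carbons apart from the carbonyl oxygen. Its central carbon bears three methyl groups and has no label, and neither does the carbonyl oxygen: no bond of theirs is among the changes.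

Two bonds break, both in the ring: C4-C2, the carbon-carbon bond between the methylene and the carbonyl carbon, and C6-O1, the carbon-oxygen bond on the tert-butyl side. These are opposite edges of the ring, so it comes apart into two fragments of two ring atoms each. C4-C6 rises to a double bond, which leaves a terminal alkene with the tert-butyl group and one hydrogen on C6, two hydrogens on C4, and the stereocentre gone. O1-C2 rises to a double bond, which leaves C2 between two oxygens as free carbon dioxide.

Counted from the reactant at its lowest located minimum: electronic energies, gas phase, geometries from B3LYP-D3(BJ)/def2-SVP throughout. From B3LYP-D3(BJ)/def2-SVP to B3LYP-D3(BJ)/def2-TZVP this step's barrier goes from 36.3 kcal/mol to 33.1 kcal/mol: by -3.2 kcal/mol. Eight of ten of the 166 steps of its class computed alike show a move between -3.9 kcal/mol and -2.3 kcal/mol, with a median of -3.1 kcal/mol: this step lies inside that span. The barrier at B3LYP-D3(BJ)/def2-SVP with the class's median added came within 0.8 kcal/mol of the barrier at B3LYP-D3(BJ)/def2-TZVP in eight of ten or more of these steps: allow for as much on a next step of the class. This step's own sum, 33.2 kcal/mol, misses its barrier at B3LYP-D3(BJ)/def2-TZVP by 0.1 kcal/mol: within the allowance.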